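In `CCC(C)=[C:9]=[O:2].CO[C:5](C)=[C:8]=O>>CC/C(C)=[C:9]1/[O:2][C:8](=O)[C@:5]1(C)OC`, C5 carries a methyl group and a methoxy group and has a double bond to C8, whose other double bond goes to an oxygen atom. On the other ketene, C9 has a double bond to O2 and a second double bond to a carbon that bears an ethyl group and a methyl group.

Which bonds must change on the way to the right-hand side? C5-C9 and C8-O2 form, two new bonds. C5-C8 drops to a single bond, and C9-O2 drops to a single bond. The product has a four-membered ring of C5, C9, O2 and C8. The methyl and methoxy groups stay on C5, and the ethyl and methyl groups stay on the carbon outside the ring.

What name does the step carry? The step drawn here, read from left to right, is a [2+2] cycloaddition of two ketenes to a 4-alkylidene beta-lactone (the diketene type).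

Where do the structures of this step come from? The saddle point and the minima on both sides were optimised at B3LYP-D3(BJ)/def2-SVP in gas phase. Each of the other levels below is a single point on those structures.

How high is the saddle point? Unless something else is named, an energy here is an electronic energy at B3LYP-D3(BJ)/def2-SVP in the gas phase, and a barrier is counted from the separated molecules. For these two ketenes the calculation finds a 12.8 kcal/mol barrier in electronic energy above the separated molecules at B3LYP-D3(BJ)/def2-SVP in the gas phase.

What number does each of the other levels give for the same saddle point? The first single point brings a 19.3 kcal/mol barrier in electronic energy above the separated molecules at B3LYP/6-31G(d)//B3LYP-D3(BJ)/def2-SVP in the gas phase. The second brings a 15.8 kcal/mol barrier in electronic energy above the separated molecules at B3LYP-D3(BJ)/def2-TZVP//B3LYP-D3(BJ)/def2-SVP in the gas phase. The third, with another functional, brings a 16.0 kcal/mol barrier in electronic energy above the separated molecules at ωB97X-D/def2-SVP//B3LYP-D3(BJ)/def2-SVP in the gas phase. The fourth keeps that functional and brings an 18.7 kcal/mol barrier in electronic energy above the separated molecules at ωB97X-D/def2-TZVP//B3LYP-D3(BJ)/def2-SVP in the gas phase.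

What of the far end of the step, the product with its four-membered ring? Here the two ketenes and the product stand with a -43.9 kcal/mol reaction energy in electronic energy between the separate, relaxed molecules of the two sides at B3LYP-D3(BJ)/def2-SVP in the gas phase. The first single point assigns them a -38.5 kcal/mol reaction energy in electronic energy between the separate, relaxed molecules of the two sides at B3LYP/6-31G(d)//B3LYP-D3(BJ)/def2-SVP in the gas phase. The second assigns a -37.2 kcal/mol reaction energy in electronic energy between the separate, relaxed molecules of the two sides at B3LYP-D3(BJ)/def2-TZVP//B3LYP-D3(BJ)/def2-SVP in the gas phase. The third assigns a -50.1 kcal/mol reaction energy in electronic energy between the separate, relaxed molecules of the two sides at ωB97X-D/def2-SVP//B3LYP-D3(BJ)/def2-SVP in the gas phase. The fourth assigns a -43.7 kcal/mol reaction energy in electronic energy between the separate, relaxed molecules of the two sides at ωB97X-D/def2-TZVP//B3LYP-D3(BJ)/def2-SVP in the gas phase.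

How far does each single point stand from the geometry's own level for the saddle point? Taking them in the same order, set against B3LYP-D3(BJ)/def2-SVP, B3LYP/6-31G(d)//B3LYP-D3(BJ)/def2-SVP raises the barrier, counted from the separated molecules, by 6.5 kcal/mol, both in electronic energy in the gas phase. For the second, set against B3LYP-D3(BJ)/def2-SVP, B3LYP-D3(BJ)/def2-TZVP//B3LYP-D3(BJ)/def2-SVP raises the barrier, counted from the separated molecules, by 3.0 kcal/mol, both in electronic energy in the gas phase. For the third, set against B3LYP-D3(BJ)/def2-SVP, ωB97X-D/def2-SVP//B3LYP-D3(BJ)/def2-SVP raises the barrier, counted from the separated molecules, by 3.2 kcal/mol, both in electronic energy in the gas phase. For the fourth, set against B3LYP-D3(BJ)/def2-SVP, ωB97X-D/def2-TZVP//B3LYP-D3(BJ)/def2-SVP raises the barrier, counted from the separated molecules, by 5.9 kcal/mol, both in electronic energy in the gas phase.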